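`C/N=[C:3](\C)[C:8](C)(C)[C-:9]=[NH2+:2]`

Let's begin with the bonds: C9-C3 has to be made and C3-C8 has to be broken, and you can read both off the reaction as drawn, `C/N=[C:3](\C)[C:8](C)(C)[C-:9]=[NH2+:2]>>C/N=[C:3](\C)[C:9]([NH2:2])=[C:8](C)C`. What do you see on the left? C3 carries a methyl group and a double bond to a nitrogen that bears a methyl group of its own, and its remaining bond goes to C8. C8 carries two methyl groups and is bonded to C9. C9 bears the formal negative charge and is double-bonded to N2, which bears the formal positive charge and two hydrogens. And on the right? C3 now sits on C9, and the formal charges are gone. C8 and C9 are neighbours, so C3 has moved by one atom. The methyl groups and the nitrogen on C3 keep their bonds as drawn. The other two changing bonds are C9-N2, which drops to a single bond, and C9-C8, which rises to a double bond. N2 is now an amino group on C9, and C8 holds its two methyl groups at the end of that double bond.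

That leaves you with three questions. Where along the path does the transition state lie? How high is it? And do C9-C3 and C3-C8 change together or one after the other?

To answer them, you need two conventions. The level is B3LYP-D3(BJ)/def2-SVP in the gas phase and the energies are given in electronic energy, unless something else is named; a barrier is counted from the minimum at the reactant end of the path. Bond orders are Wiberg bond orders in the IAO basis.

Now take a point on the climb and look at the two bonds around C3. At 26% of the stretch of the path in which the bonds change the electronic energy at B3LYP-D3(BJ)/def2-SVP in the gas phase is 19.5 kcal/mol above the minimum at the reactant end of the path, with C9-C3 at 1.96 Å (bond order 0.27), C3-C8 at 1.66 Å (0.78).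

Next, move your eye up to the top of the path. Where does the transition state lie? The transition state comes at 48% of the stretch of the path in which the bonds change, and judged by how far the bond changes have come, the transition state is central. What do the same two bonds look like at that saddle point? At 48% of the stretch of the path in which the bonds change the electronic energy at B3LYP-D3(BJ)/def2-SVP in the gas phase is 26.6 kcal/mol above the minimum at the reactant end of the path, with C9-C3 at 1.74 Å (bond order 0.62), C3-C8 at 1.81 Å (0.54).

How high is that top? The climb comes out as a 26.6 kcal/mol barrier in electronic energy above the minimum at the reactant end of the path at B3LYP-D3(BJ)/def2-SVP in the gas phase, and beside it stands a 31.7 kcal/mol barrier in electronic energy above the minimum at the reactant end of the path at ωB97M-V/def2-TZVP//B3LYP-D3(BJ)/def2-SVP in the gas phase.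

What about the sequence of the two bonds? C9-C3 reaches half of its change at 42% of the stretch of the path in which the bonds change, and C3-C8 reaches half of its change at 53% of that stretch. And the shape of the profile? The path runs in one stage.

Now go past the top and look once again at the atoms around C3. At 74% of the stretch of the path in which the bonds change the electronic energy at B3LYP-D3(BJ)/def2-SVP in the gas phase is 16.7 kcal/mol above the minimum at the reactant end of the path, with C9-C3 at 1.57 Å (bond order 0.91), C3-C8 at 2.06 Å (0.22). At 74% of that stretch the path is not yet at its end: the energy there lies 52.1 kcal/mol above the minimum at the product end of the path. For the whole step the calculation gives a reaction energy of -35.4 kcal/mol in electronic energy between the minima at the two ends of the path at B3LYP-D3(BJ)/def2-SVP in the gas phase.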